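Bonds to track in `C[C:1]#[N+:8][CH-:6][C:10](C(F)(F)F)=[C:7](C)[CH3:5]>>C/[CH:1]=[N:8]/[CH:6]=[C:10](/C(F)(F)F)[C:7](C)=[CH2:5]`: H5-C1 has to be made, H5-C5 has to be broken. The step drawn here, read from left to right, is a [1,6] shift of hydrogen from a methyl group, cis to the dipole on the far carbon of the vinyl group, to the nitrile carbon of a C-vinyl nitrile ylide, giving a 2-azatriene. The left-hand molecule has a formal plus on N8 and a formal minus on C6, and C6 carries one hydrogen. The nitrile carbon C1 bears a methyl group and no hydrogen, and its bond to N8 is drawn triple. C10 carries the trifluoromethyl group, and C7 carries two methyl groups, one of them being C5. H5 passes from C5 to C1, the two ends of the chain C5, C7, C10, C6, N8, C1. That leaves C5 as a methylene end and gives C1 one hydrogen, with its carbon-nitrogen bond drawn double. C5-C7 rises to a double bond. C7-C10 drops to a single bond. C6-C10 rises to a double bond. The molecule on the right carries no formal charge. No structure was relaxed in a solvent model: each such model acts on the gas-phase geometries as they are; the zero of every barrier is the reactant at its lowest located minimum; all barriers rest on electronic energies from B3LYP-D3(BJ)/def2-SVP. This step's barrier stands at 9.4 kcal/mol in a conductor-like polarizable continuum model of acetonitrile and at 10.0 kcal/mol in the SMD (solvation model based on density) continuum model of acetonitrile, and the shift is +0.6 kcal/mol. Across the 166 steps counted in this class, a median shift of +0.6 kcal/mol is found, and a span of +0.5 kcal/mol to +0.8 kcal/mol for eight of ten; this step belongs to those counted and lies within that span. For a further step that belongs to this class, add 0.6 kcal/mol to the value in the conductor-like model of acetonitrile, and the result estimates that step's barrier in the SMD model of acetonitrile, in most cases within 0.2 kcal/mol, the span's greatest distance from the median; the margin speaks of the shift alone and leaves open whether either model is right. Put to this step, the rule gives 9.4 kcal/mol plus 0.6 kcal/mol, or 10.0 kcal/mol: to the tenth the barrier computed in the SMD model of acetonitrile; without the 0.6 kcal/mol of the rule the gap is 0.6 kcal/mol.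

How often such an estimate holds was counted on some computed cases of the class; for further cases it may hold less often.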